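The ring of atoms in which the bonds change can be read from the reaction as drawn: `C=C/[CH:9]=[N+:6](/C)[O-:4].CCC[C:7]#[C:1]C>>C=C[C@@H:9]1[N:6](C)[O:4][C:7](CCC)=[C:1]1C`. As drawn, from left to right, this step is a 1,3-dipolar cycloaddition of a nitrone to an alkyne. At the saddle point C9, N6, O4, C7 and C1 are the reacting atoms, and they form a ring of five atoms. On the left, N6 carries a formal positive charge and O4 a formal negative one; N6 also bears a methyl group, and C9 bears the vinyl group. In the alkyne, C7 carries the propyl chain and C1 a methyl group. Two bonds form, C9-C1 and O4-C7. C9-N6 drops to a single bond, and C1-C7, a triple bond on the left, is drawn as a double bond in the product.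

The saddle point and the minima on both sides were optimised at B3LYP-D3(BJ)/def2-SVP, and three other levels enter as single points on those geometries. This discussion concerns this one saddle point and passes judgement on none of the levels. Two questions stand open. How high is the barrier at each level? What reaction energy does each level give for the step?

For the energies, unless something else is named, barriers are counted from the separated molecules and given in electronic energy, in the gas phase, at B3LYP-D3(BJ)/def2-SVP. Starting from the level of the geometry, the calculation gives a 12.4 kcal/mol barrier in electronic energy above the separated molecules at B3LYP-D3(BJ)/def2-SVP in the gas phase. The next level, as a single point, brings a 15.3 kcal/mol barrier in electronic energy above the separated molecules at PBE0-D3(BJ)/def2-TZVP//B3LYP-D3(BJ)/def2-SVP in the gas phase. A further single point on these structures yields a 17.7 kcal/mol barrier in electronic energy above the separated molecules at ωB97X-D/6-311+G(d,p)//B3LYP-D3(BJ)/def2-SVP in the gas phase. The third of the single points comes out with a 19.3 kcal/mol barrier in electronic energy above the separated molecules at ωB97X-D/def2-TZVP//B3LYP-D3(BJ)/def2-SVP in the gas phase.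

Now the two ends of the step, the reactants and the product with its closed ring. The level of the geometry assigns them a reaction energy of -41.9 kcal/mol in electronic energy between the separate, relaxed molecules of the two sides at B3LYP-D3(BJ)/def2-SVP in the gas phase. The next level, in the same sequence, brings a reaction energy of -43.6 kcal/mol in electronic energy between the separate, relaxed molecules of the two sides at PBE0-D3(BJ)/def2-TZVP//B3LYP-D3(BJ)/def2-SVP in the gas phase. The single point after it yields a reaction energy of -43.3 kcal/mol in electronic energy between the separate, relaxed molecules of the two sides at ωB97X-D/6-311+G(d,p)//B3LYP-D3(BJ)/def2-SVP in the gas phase. The third single point comes out with a reaction energy of -42.3 kcal/mol in electronic energy between the separate, relaxed molecules of the two sides at ωB97X-D/def2-TZVP//B3LYP-D3(BJ)/def2-SVP in the gas phase.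

How large is each shift in the barrier, measured against the level of the geometry? For the single point taken to begin with, from B3LYP-D3(BJ)/def2-SVP to PBE0-D3(BJ)/def2-TZVP//B3LYP-D3(BJ)/def2-SVP the barrier, counted from the separated molecules, rises by 2.9 kcal/mol; both barriers are in electronic energy in the gas phase. For the next one in the sequence, from B3LYP-D3(BJ)/def2-SVP to ωB97X-D/6-311+G(d,p)//B3LYP-D3(BJ)/def2-SVP the barrier, counted from the separated molecules, rises by 5.3 kcal/mol; both barriers are in electronic energy in the gas phase. For the third, from B3LYP-D3(BJ)/def2-SVP to ωB97X-D/def2-TZVP//B3LYP-D3(BJ)/def2-SVP the barrier, counted from the separated molecules, rises by 6.9 kcal/mol; both barriers are in electronic energy in the gas phase.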